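`Br[C:8]#[N+:3][O-:2].C[C:4](C)=[N:5]C(F)(F)F`

Bromine on C8, two methyl groups on C4 and a trifluoromethyl group on N5 are what the drawing places at the reacting atoms of `Br[C:8]#[N+:3][O-:2].C[C:4](C)=[N:5]C(F)(F)F>>C[C:4]1(C)[O:2][N:3]=[C:8](Br)[N:5]1C(F)(F)F`.

The step drawn here, read from left to right, is a 1,3-dipolar cycloaddition of a nitrile oxide to an imine.

What is each molecule? `Br[C:8]#[N+:3][O-:2]` is the nitrile oxide, with a triple bond C8-N3, O2 attached to N3, a positive formal charge on N3 and a negative formal charge on O2. `C[C:4](C)=[N:5]C(F)(F)F` is the imine, whose reacting atoms are joined by the double bond N5-C4.

Which bonds change? C8-N5 forms between the carbon end of the nitrile oxide and the imine nitrogen. O2-C4 forms between the oxygen end and the imine carbon. N5-C4 drops to a single bond, and C8-N3 is a double bond in the product. N3 stands between C8 and O2 and gains no new partner.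

What does the product hold? `C[C:4]1(C)[O:2][N:3]=[C:8](Br)[N:5]1C(F)(F)F` has a ring of five atoms and no formal charge on any atom. N5 is bonded to three carbons there: C4, C8 and the carbon of the trifluoromethyl group. C8 is bonded to bromine and to two nitrogens, N3 and N5.

One level serves throughout, B3LYP-D3(BJ)/def2-SVP, and the energies are electronic; each barrier stands above the separated molecules; every structure stays as optimised in the gas phase; a solvent model changes the energy alone.

This step has a barrier of 5.0 kcal/mol in the gas phase and one of 8.5 kcal/mol in a conductor-like polarizable continuum model of acetonitrile, a shift of +3.5 kcal/mol with the change of medium.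

Looking at all 73 counted steps of this class, the median of the shifts is +2.2 kcal/mol, and +0.6 kcal/mol to +3.2 kcal/mol is the span of eight in ten; this step belongs to those counted and lies above that span.

When a further step of the class is taken up, add 2.2 kcal/mol to the value in the gas phase, and the result estimates that step's barrier in the conductor-like model of acetonitrile; the margin that goes with the estimate is 1.6 kcal/mol, the farthest that the span runs from its median; the margin is on the shift alone, not on how true the continuum model is; the margin of this class is larger than half of its median shift (1.6 kcal/mol against 2.2 kcal/mol): in eight of ten counted steps the barrier shifts the same way, by +0.6 kcal/mol at one end and +3.2 kcal/mol at the other.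

This step's barrier by the rule is 5.0 kcal/mol plus 2.2 kcal/mol, which is 7.2 kcal/mol, while the conductor-like model of acetonitrile gives 8.5 kcal/mol, and that leaves 1.3 kcal/mol, inside the margin; without the 2.2 kcal/mol of the rule the gap is 3.5 kcal/mol; the margin goes by the span's longer side, so a step past the end that lies nearer the median may still be inside it.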